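Picture what the forecaster had in front of it: two reactants, `C[N:8](C)[C:7](C)(C)C` and `N[CH:1]=[O:9]`, one product, `C[N:8](C)[C@H:1](N)[O:9][C:7](C)(C)C`, and the list of bonds that change. What did it lack? Every number of the calculation. You can read the bookkeeping off the drawings yourself. In the reactants N8 is bonded to C7, and C1 carries a double bond to O9. In the product N8 is bonded to C1 and O9 is bonded to C7. So N8-C1 forms, C7-O9 forms, C7-N8 breaks, and C1-O9 drops to a single bond. The reacting atoms make a ring of four atoms at the transition state.

How did the forecaster get from there to a barrier? The forecaster reasoned that a four-centre exchange of this kind should be costly. It thought that the amino group on C1 should make that carbon a poor target for N8. The forecaster argued that C7 is tertiary, so it expected no tight front-side displacement there. It pictured instead a C7-N8 bond that would stretch, with something like a tert-butyl cation between the leaving nitrogen and the incoming oxygen. The forecaster thought that the three methyl groups would stabilise such a cation and soften the cost somewhat, but it expected the charge separation to stay expensive without a surrounding medium.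

And the geometry? The forecaster expected C7-N8 to be strongly broken and the C7-O9 contact to be still long. It reasoned that N8 would have to add to C1 to create the oxygen that collects C7. The forecaster judged the product to be above the reactants in energy, and with the advanced bond breaking it concluded that the transition state would be late.

Bond orders (Wiberg, IAO basis) and IAO charges are ours, at B3LYP-D3(BJ)/def2-SVP on the geometries of the RGD1 data set. The saddle point and the energies are that set's own: electronic energies at B3LYP-D3/TZVP in the gas phase, each side as the set optimised it, each molecule on its own. The set assigned the saddle point to this reaction with a trained classifier, and it reports no path followed from it at a DFT level.

Take the breaking bond to begin with. The optimised saddle point has C7-N8 at 2.46 Å at the transition state. On that distance: the forecast of 2.55 Å for C7-N8 is 0.09 Å longer than the calculated value and counts as a hit. What about the contact from C7 to the oxygen? There the structure shows C7-O9 at 2.41 Å. The forecast of 2.50 Å for C7-O9 is 0.09 Å longer than the calculated value and counts as a hit. The third side of the ring is N8-C1 at 1.54 Å.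

Lengths are one view of the saddle point, and bond orders are another. You find a bond order of 0.26 for C7-N8 and a bond order of 0.28 for C7-O9. For the two forming bonds, the bond order of N8-C1 at the transition state, 0.82, is larger than that of C7-O9, 0.28. The carbonyl bond has a bond order of 1.18 for C1-O9 at the transition state.

How far has each bond come? N8-C1 stands at 86% of its change in bond order, and C7-N8 stands at 73% of its change in bond order. C7-O9 stands at 30% of its change in bond order. Set against the breaking bond, at the transition state, C7-N8 is further along than C7-O9. On average the three forming and breaking bonds stand at 63% of their change in bond order at the transition state, and the spread among them gives a synchronicity of 0.74 at the transition state. Where does that place the saddle point between the two sides? The blind forecast that the transition state would be late holds: the saddle point is late.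

Now the energies. Between the two sides the calculation finds a reaction energy that comes to 3.6 kcal/mol. For the back reaction there is a 63.7 kcal/mol reverse barrier above the product. How high is the forward climb? The computed answer is a barrier above the separate reactants that comes to 67.3 kcal/mol. For this height, the blind forecast of 65.0 kcal/mol for the barrier lies 2.3 kcal/mol under the calculated value.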